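`CCO[C:3](/[CH:1]=[N:4]/C)=[CH:6]/[O:8][C:2](C)=O>>CCO/[C:3](=[CH:1]/[N:4](C)[C:2](C)=O)[CH:6]=[O:8]`

`C/[N:4]=[CH:1]/[C:3]([N+](=O)[O-])=[CH:6]\[O:8][C:2](C)=O>>C[N:4](/[CH:1]=[C:3](/[N+](=O)[O-])[CH:6]=[O:8])[C:2](C)=O`

Read from left to right, both reactions drawn here are of one class: each is a 1,5-shift of an acyl group from oxygen to nitrogen.

The ethoxy member and the nitro member share one frame: an acetyl group sits on O8, O8 on C6, a double bond joins C6 to C3, C3 is bonded to C1, and C1 is the carbon of an imine whose nitrogen N4 carries a methyl group. Each reactant is an enol ester and an imine in one molecule, with the five atoms O8, C6, C3, C1 and N4 in a chain. In both reactions the new bond N4-C2 forms and the bond O8-C2 breaks, so the acetyl carbon C2 passes from one end of the chain to the other. Along the chain, C1-C3 rises to a double bond, C6-O8 rises to a double bond, N4-C1 drops to a single bond and C3-C6 drops to a single bond. The one group that differs stands on C3, the middle atom of the chain: an ethoxy group, bonded through oxygen, in the ethoxy member, and a nitro group, bonded through nitrogen, in the nitro member. Between C3 and N4 stands C1, and between C3 and O8 stands C6. Each product is an amide at N4, with an aldehyde at C6 and the group from the reactant still on C3.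

At 1.0 kcal/mol or less a gap counts as too close to call; each structure is optimised at B3LYP-D3(BJ)/def2-SVP, and the harmonic frequencies are computed on it at the same level; the two barriers have the same kind of zero: the reactant at its lowest located minimum; the numbers compared are barriers at B3LYP-D3(BJ)/def2-SVP in the gas phase; the free energies are for 298.15 K, each molecule taken as an ideal gas at 1 atm.

In electronic energy the calculation gives 13.9 kcal/mol for the ethoxy member and 5.0 kcal/mol for the nitro member: the nitro member has the lower barrier, by 8.9 kcal/mol.

In free energy one finds a barrier of 16.7 kcal/mol for the ethoxy member and of 6.4 kcal/mol for the nitro member; between the two lies a gap of 10.3 kcal/mol, the nitro member being the lower.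

From electronic energy to free energy the ethoxy member's barrier moves by +2.8 kcal/mol and the nitro member's by +1.4 kcal/mol; taken as the nitro member's barrier less the ethoxy member's, the gap is -8.9 kcal/mol in electronic energy and -10.3 kcal/mol in free energy, a move of 1.4 kcal/mol.

Over 171 counted pairs, made of 150 reactions of this class, the same change of the kind of energy moves a barrier by 2.2 kcal/mol in the median and a pair's gap by 0.4 kcal/mol, sizes without sign; eight of ten gaps move by 1.0 kcal/mol or less; the order that is called in electronic energy, in 104 pairs, stands in free energy in 93, is turned round in none and is too close to call in 11; the count takes in this pair too.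

Where a further pair of the class comes in, carry the gap over from electronic energy to free energy unchanged and allow 1.0 kcal/mol, which covers eight cases of ten; a barrier by itself moves by 2.2 kcal/mol in the median, at least twice as far as a gap (0.4 kcal/mol); these numbers leave aside how near the harmonic treatment comes to the truth.

The gap of this pair moves by 1.4 kcal/mol, which lies beyond the 1.0 kcal/mol that covers eight cases of ten; the pair's order holds: the nitro member has the lower barrier in electronic energy and in free energy.

How often such an estimate holds was counted on some computed cases of the class; for further cases it may hold less often.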